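We start at the reactant end of the path, with the open chain as drawn and every bond still where the drawing puts it. The step on the page is `C/[C:7]([N:1]=[N+:9]=[N-:6])=[N:4]\c1ccc(-c2ccco2)cc1>>C[c:7]1[n:1][n:9][n:6][n:4]1-c1ccc(-c2ccco2)cc1`. As drawn, from left to right, this step is an azide-tetrazole ring closure.

Read the left side as you would any structure in a notebook. C7 carries a methyl group and has a double bond to N4. N4 carries a benzene ring, and that ring has a furan ring at the position opposite the nitrogen. From C7 the azide chain runs out through N1 and N9 to N6. N9 bears the positive formal charge and N6 the negative one. So N4, C7, N1, N9 and N6 make a chain, and its two ends are N4 and N6.

The right side has a five-membered ring of one carbon and four nitrogens, and the drawing there shows no formal charges. Going round that ring from C7, the atoms are N1, N9, N6 and N4, and then C7 again. C7 keeps its methyl group and N4 keeps its aryl group. The ring is closed by N4-N6, the one new bond in the drawing, and no bond breaks. None of the bonds that change touches the methyl group, the benzene ring or the furan ring. Three links stay in place but change in order.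

Bond orders are Wiberg bond orders in the IAO basis. By that count C7-N1 goes up in order, and N4-C7 and N9-N6 go down.

Energies come next. The level is B3LYP-D3(BJ)/def2-SVP in the gas phase and the energies are given in electronic energy, unless something else is named; a barrier is counted from the minimum at the reactant end of the path.

Watch N4 and N6, the atoms that the new bond joins. 25% into the stretch of the path in which the bonds change, the electronic energy at B3LYP-D3(BJ)/def2-SVP in the gas phase stands at 13.7 kcal/mol above the minimum at the reactant end of the path; N4-N6 is 2.26 Å long (bond order 0.25).

Where does the transition state lie? The transition state lies at 33% of the stretch of the path in which the bonds change.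

How high is the top of the climb? The calculation gives a 14.0 kcal/mol barrier in electronic energy above the minimum at the reactant end of the path at B3LYP-D3(BJ)/def2-SVP in the gas phase. The computed value beside it is a 14.8 kcal/mol barrier in electronic energy above the minimum at the reactant end of the path at ωB97M-V/def2-TZVP//B3LYP-D3(BJ)/def2-SVP in the gas phase.

How does that spot read against the bond changes? Judged by how far the bond changes have come, the transition state is early.

How many stages does the path have? The path has a single stage.

Where along the path does N4-N6 reach its midpoint? N4-N6 is half changed at 58% of the stretch of the path in which the bonds change.

Now back to N4 and N6, the pair to watch. 74% into the stretch of the path in which the bonds change, the electronic energy at B3LYP-D3(BJ)/def2-SVP in the gas phase stands at 6.1 kcal/mol above the minimum at the reactant end of the path; N4-N6 is 1.71 Å long (bond order 0.81). At 74% of that stretch the path is not yet at its end: the energy there lies 18.1 kcal/mol above the minimum at the product end of the path. The step as a whole has a -12.0 kcal/mol reaction energy in electronic energy between the minima at the two ends of the path at B3LYP-D3(BJ)/def2-SVP in the gas phase.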